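`[H]/[O+]=[C-:1]\[OH:4].C=[C:3]=[C:6](C)C`

To the forecaster, the first thing the two structures suggested was a carbene carbon with a lone pair meeting an allene. The forecaster reasoned that the two oxygen atoms on C1 push electron density onto that carbon, so that C1 should act as the nucleophile. It reasoned that the central carbon C3 would be the site of attack, and that the terminus C6 would be the carbon to accept the hydrogen H4.

The drawn structures fix the frame for that reasoning. In the calculation's naming, partner A is `[H]/[O+]=[C-:1]\[OH:4]`, which bears C1, O4 and H4, and partner B is `C=[C:3]=[C:6](C)C`, which bears C3 and C6. The labelled reaction is `[H]/[O+]=[C-:1]\[OH:4].C=[C:3]=[C:6](C)C>>C=[C:3]([C:1](O)=[O:4])[CH:6](C)C`. C1-C3 forms and C6-H4 forms, while O4-H4 breaks. C6 bears two methyl groups, and C3 keeps its double bond to the unsubstituted methylene end in the product `C=[C:3]([C:1](=[O:4])O)[CH:6](C)C`. O4 is drawn as a hydroxyl oxygen in the reactant and as the carbonyl oxygen of a carboxylic acid group in the product, while the C3-C6 double bond and the drawn double bond from C1 to its other oxygen both drop to single bonds. The reacting atoms C1, C3, C6, H4 and O4 make up a ring of five atoms at the transition state.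

On the height of the barrier, the forecaster argued that the two oxygen atoms stabilise the carbene and should raise the cost of giving up its lone pair. On the lengths, the forecaster thought that the strongly exothermic reaction should leave the carbon-carbon contact still long at the saddle point, and that the new bond to hydrogen would be stretched while the old one would be only partly broken. The forecaster pictured the carbon-carbon approach as leading and the hydrogen shift as lagging. It reasoned that weighing the one against the other should place the transition state centrally.

The geometry of the optimised saddle point comes first. It is characterised by a single imaginary frequency of 659i cm-1. For the contact between the two partners the optimised structure has a C1-C3 distance of 2.23 Å at the transition state, against a C1-C3 distance of 1.50 Å at the product end of the path. The blind forecast of 2.15 Å for C1-C3 at the transition state was 0.08 Å too short, which counts as a hit. The next bond to ask about is the one that H4 makes to the allene terminus. Here the saddle point shows a C6-H4 distance of 1.58 Å, to be set beside a C6-H4 distance of 1.10 Å at the product end of the path. On this second length, the blind forecast of 1.45 Å for C6-H4 at the transition state was 0.13 Å too short, which counts as a hit. The bond that H4 gives up stands at an O4-H4 distance of 1.10 Å, and the path starts from an O4-H4 distance of 0.98 Å at the reactant end of the path. What moves in the imaginary mode can be read from its stretching components: of the stretching of the three forming and breaking bonds in the imaginary mode, C6-H4 makes up 66%, and of the stretching of the three forming and breaking bonds in the imaginary mode, O4-H4 makes up 30%.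

Distances say where the atoms are; how much bonding has changed needs another quantity, and a convention for it: by bond order is meant the Wiberg bond order in the IAO basis, by charge the IAO charge, at B3LYP-D3(BJ)/def2-SVP. In these terms C1-C3 has made 30% of its change in bond order at the transition state. For the two bonds of the transferred hydrogen, C6-H4 has made 22% of its change in bond order and O4-H4 has made 25% of its change in bond order. The calculation further finds that O4-H4 and C6-H4 are about equally far along at the transition state, and that along the path the bonds change in one stage. Averaging gives a single figure for the saddle point: the three forming and breaking bonds have made 26% of their change in bond order on average at the transition state. As to where on the path this places it, the blind forecast that the transition state would be central does not hold: the transition state is early.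

Charge moves between the fragments as well: partner A has given up 0.09 e of charge at the transition state. The frontier orbitals of the separated molecules give the two possible pairings, and the gap from the HOMO of partner B to the LUMO of partner A at B3LYP-D3(BJ)/def2-SVP, 6.3 eV, is smaller than the gap from the HOMO of partner A to the LUMO of partner B at B3LYP-D3(BJ)/def2-SVP, 7.0 eV.

What remains is the energy, for which one convention applies: unless something else is named, an energy here is an electronic energy at M06-2X/def2-TZVP on geometries from B3LYP-D3(BJ)/def2-SVP in the gas phase, and a barrier is counted from the separated molecules. At the level of the geometry optimisation itself the computed result is a 9.3 kcal/mol barrier in electronic energy above the separated molecules at B3LYP-D3(BJ)/def2-SVP in the gas phase. A single point on the same geometries yields a 16.9 kcal/mol barrier in electronic energy above the separated molecules at ωB97M-V/def2-TZVP//B3LYP-D3(BJ)/def2-SVP in the gas phase. A further single point on these geometries comes out as a 16.9 kcal/mol barrier in electronic energy above the separated molecules at M06-2X/def2-TZVP//B3LYP-D3(BJ)/def2-SVP in the gas phase. The blind forecast of 22.0 kcal/mol for the barrier in electronic energy above the separated molecules at M06-2X/def2-TZVP//B3LYP-D3(BJ)/def2-SVP in the gas phase was 5.1 kcal/mol too high.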